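`C[C:8]1=[CH:6][CH2:10][S:2](=O)(=O)[CH2:1][CH:7]=[C:3]1C#N>>C/[C:8]([CH:6]=[CH2:10])=[C:3](\C#N)[CH:7]=[CH2:1].O=[S:2]=O`

`C[C:8]1=[CH:6][CH2:10][S:2](=O)(=O)[CH2:1][CH:7]=[C:3]1c1ccco1>>C/[C:8]([CH:6]=[CH2:10])=[C:3](\c1ccco1)[CH:7]=[CH2:1].O=[S:2]=O`

The two reactions drawn here belong to one class: read from left to right, each is a cheletropic loss of sulfur dioxide from a 2,7-dihydrothiepine 1,1-dioxide to a hexa-1,3,5-triene whose middle double bond is cis along the chain.

Everything but one group is the same in the cyano member and the 2-furyl member. Each starts from a seven-membered ring of one sulfur atom and six carbons, with two oxygens on the sulfur and two carbon-carbon double bonds in the ring. S2 sits between two methylene carbons, C1 and C10. C1 is joined to C7, C7 is double-bonded to C3, C3 is joined to C8, C8 is double-bonded to C6, and C6 closes the ring through C10. A methyl group stands on C8.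

In the reaction, C10-S2 and C1-S2 break, and no bond forms between atoms that were apart. The ring opens and the sulfur leaves with its two oxygens. Along the carbon chain, C10-C6, C8-C3 and C7-C1 each rise to a double bond, while C6-C8 and C3-C7 each drop to a single bond.

The one group that is changed stands on C3: a cyano group in the cyano member, a 2-furyl group in the 2-furyl member. C3 holds neither breaking bond; it lies two bonds from C1 and three from C10. The products of each reaction are sulfur dioxide and an open-chain triene. The methyl group on C8 and the changed group on C3 stand on the middle double bond of that triene, and C1 and C10 are its terminal methylene carbons.

The two barriers have the same kind of zero: the reactant at its lowest located minimum; two barriers that lie 1.0 kcal/mol or less apart count as too close to call; the level B3LYP-D3(BJ)/def2-SVP and the gas phase apply to every barrier here; the geometries come from B3LYP-D3(BJ)/def2-SVP for both kinds of energy, the harmonic frequencies from the same level; a free energy here means 298.15 K and an ideal gas at 1 atm for every molecule.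

In electronic energy the calculation gives 21.3 kcal/mol for the cyano member and 21.7 kcal/mol for the 2-furyl member; with 0.4 kcal/mol between the two, the barriers are too close to call.

For the cyano member the barrier in free energy is 16.4 kcal/mol, for the 2-furyl member it is 17.8 kcal/mol: the cyano member has the lower barrier, by 1.4 kcal/mol.

With the change of the kind of energy the cyano member's barrier moves by -4.9 kcal/mol and the 2-furyl member's by -3.9 kcal/mol; the gap, the 2-furyl member's barrier less the cyano member's, goes from +0.4 kcal/mol to +1.4 kcal/mol: a move of 1.0 kcal/mol.

For the 128 pairs counted in this class, which 92 reactions make up, a barrier's move has a median size of 4.3 kcal/mol, a gap's move one of 0.4 kcal/mol, and eight of ten gaps move by no more than 0.8 kcal/mol; among the 67 pairs with a called gap in electronic energy the order is the same in free energy for 53, the other way round for none and too close to call for 14; this pair is among those counted.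

Where a further pair of the class comes in, the gap in electronic energy stands for the gap in free energy, give or take 0.8 kcal/mol in eight cases of ten; the barriers themselves move at least twice as far: 4.3 kcal/mol in the median against 0.4 kcal/mol; the 0.8 kcal/mol comes from the spread of the gaps' moves and says nothing of the error of the harmonic treatment.

This pair's own move of the gap, 1.0 kcal/mol, lies beyond the 0.8 kcal/mol that covers eight cases of ten; and an order that cannot be called in electronic energy is called in free energy: the lower barrier is the cyano member's.

How often such an estimate holds was counted on some computed cases of the class; for further cases it may hold less often.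

The electronic barriers are better taken from ωB97M-V/def2-TZVP, which on the same geometries gives 37.7 kcal/mol for the cyano member and 39.5 kcal/mol for the 2-furyl member. By those values the cyano member has the lower barrier.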